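Start with what sits on the reacting atoms. In `Clc1ccccc1[C:6]#[N+:2][O-:7]` the carbon C6 carries an aryl ring with a chlorine next to the point of attachment, and it is joined through N2 to the terminal oxygen O7, which bears the formal negative charge. In `C[C:9](C)=[CH2:1]` the carbon C1 is a plain methylene end, while C9 carries two methyl groups. To reach `C[C:9]1(C)[O:7][N:2]=[C:6](c2ccccc2Cl)[CH2:1]1`, C6-C1 forms and O7-C9 forms. The product contains a ring of five atoms, with the two methyl groups on the carbon next to oxygen.

From the structures alone, the forecaster reasoned that the chlorine should matter little for the reacting end of the dipole. It thought that the alkene carries no activating group, so the climb should be an ordinary one for this kind of addition to a simple alkene. It also expected the two methyl groups on the oxygen-bound carbon to add somewhat to that climb. For the overall energy, the forecaster argued that two pi bonds would be traded for two sigma bonds, and that this exchange should release a great deal of energy. The forecaster thought that losing the charge separation of the dipole would add to the release.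

Before any value, the convention: energies are given in electronic energy at ωB97M-V/def2-TZVP//B3LYP-D3(BJ)/def2-SVP in the gas phase, unless something else is named, and a barrier is counted from the separated molecules. For the saddle point, where the reacting atoms form a ring of five atoms, the calculation finds a barrier in electronic energy above the separated molecules at ωB97M-V/def2-TZVP//B3LYP-D3(BJ)/def2-SVP in the gas phase that comes to 13.9 kcal/mol. The blind forecast of 14.0 kcal/mol for the barrier in electronic energy above the separated molecules at ωB97M-V/def2-TZVP//B3LYP-D3(BJ)/def2-SVP in the gas phase came out 0.1 kcal/mol too high, which counts as a hit. The product side comes with a reaction energy of -50.7 kcal/mol in electronic energy between the separate, relaxed molecules of the two sides at ωB97M-V/def2-TZVP//B3LYP-D3(BJ)/def2-SVP in the gas phase. On that energy balance, the blind forecast of -46.0 kcal/mol for the reaction energy in electronic energy between the separate, relaxed molecules of the two sides at ωB97M-V/def2-TZVP//B3LYP-D3(BJ)/def2-SVP in the gas phase came out 4.7 kcal/mol too high.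

That is one way of quoting the same saddle point. Now the kind of energy is changed, each kind in its turn. With the vibrations at rest included, going from electronic energy to electronic energy with zero-point energy at B3LYP-D3(BJ)/def2-SVP in the gas phase moves the barrier, counted from the separated molecules, by 0.7 kcal/mol, which counts as about the same. Next in line, going from electronic energy to enthalpy at B3LYP-D3(BJ)/def2-SVP in the gas phase moves the barrier, counted from the separated molecules, by 0.4 kcal/mol, which counts as about the same. The free energy of activation is the free energy of the transition state minus that of the chosen starting point, and it is the quantity that enters a rate expression. Here the computed result is a barrier in free energy (harmonic, 1 atm) above the separated molecules at ωB97M-V/def2-TZVP//B3LYP-D3(BJ)/def2-SVP in the gas phase that comes to 26.5 kcal/mol. Treating the soft vibrations differently yields a barrier in free energy (low modes after Grimme, 1 atm) above the separated molecules at ωB97M-V/def2-TZVP//B3LYP-D3(BJ)/def2-SVP in the gas phase that comes to 27.3 kcal/mol. Changing the standard state as well leads to a barrier in free energy (low modes after Grimme, 1 M) above the separated molecules at ωB97M-V/def2-TZVP//B3LYP-D3(BJ)/def2-SVP in the gas phase that comes to 25.4 kcal/mol.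

What remains is the starting point of the count. The two partners can form a complex on the way to the saddle point, and counting from there leaves a barrier in electronic energy above the complex of the two partners at ωB97M-V/def2-TZVP//B3LYP-D3(BJ)/def2-SVP in the gas phase that comes to 18.6 kcal/mol. In free energy the same zero goes with a barrier in free energy (harmonic, 1 atm) above the complex of the two partners at ωB97M-V/def2-TZVP//B3LYP-D3(BJ)/def2-SVP in the gas phase that comes to 20.9 kcal/mol.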